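`O[CH3:7].C[C:4]([N:1]=[C:2]=N)=[CH2:8]`

How far does the barrier of this step differ from one level of theory to the next?

Begin with the ring of reacting atoms at the saddle point: six atoms, C7, H7, C8, C4, N1 and C2, in the step `O[CH3:7].C[C:4]([N:1]=[C:2]=N)=[CH2:8]>>[H]/N=[C:2](\[N:1]=[C:4](C)[CH3:8])[CH2:7]O`. Walk round that ring and read the drawn structures. On the left, methanol carries H7 on its carbon C7, and the partner has a methylene end C8 doubly bonded to C4, with N1 between C4 and C2. Across the step, C7-H7 breaks, C8-H7 forms and C7-C2 forms, so two bonds form and one breaks. In the same step, C2-N1 drops to a single bond, C4-N1 rises to a double bond and C8-C4 drops to a single bond. On the right, C8 has become a methyl group, and C7, still holding its oxygen, is bonded to C2.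

Now your question. The saddle point and the minima on both sides were optimised at B3LYP-D3(BJ)/def2-SVP, and each other level is a single point on those geometries. How high is the barrier at the geometry's own level? What does each other level give for the same structures, and what shift does each bring? The level is B3LYP-D3(BJ)/def2-SVP in the gas phase and the energies are given in electronic energy, unless something else is named; a barrier is counted from the separated molecules. The calculation puts this step at a barrier in electronic energy above the separated molecules at B3LYP-D3(BJ)/def2-SVP in the gas phase that comes to 46.2 kcal/mol.

Stay with the same basis set for the next level. Its single point gives a barrier in electronic energy above the separated molecules at B3LYP/def2-SVP//B3LYP-D3(BJ)/def2-SVP in the gas phase that comes to 52.5 kcal/mol. Set against B3LYP-D3(BJ)/def2-SVP, B3LYP/def2-SVP//B3LYP-D3(BJ)/def2-SVP raises the barrier, counted from the separated molecules, by 6.4 kcal/mol, both in electronic energy in the gas phase.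

Two levels remain, and they share a second basis set. One of these single points comes out with a barrier in electronic energy above the separated molecules at M06-2X/def2-TZVP//B3LYP-D3(BJ)/def2-SVP in the gas phase that comes to 54.0 kcal/mol. Set against B3LYP-D3(BJ)/def2-SVP, M06-2X/def2-TZVP//B3LYP-D3(BJ)/def2-SVP raises the barrier, counted from the separated molecules, by 7.9 kcal/mol, both in electronic energy in the gas phase. The last single point delivers a barrier in electronic energy above the separated molecules at ωB97M-V/def2-TZVP//B3LYP-D3(BJ)/def2-SVP in the gas phase that comes to 53.8 kcal/mol. Set against B3LYP-D3(BJ)/def2-SVP, ωB97M-V/def2-TZVP//B3LYP-D3(BJ)/def2-SVP raises the barrier, counted from the separated molecules, by 7.6 kcal/mol, both in electronic energy in the gas phase.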